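What can be read off the drawing before any energy is asked for? The reactant `CC(=O)N/[CH:6]=[CH:8]\[O:7][CH2:9][CH:2]=[CH2:1]` carries an acetamido group on C6, joined through its nitrogen. C6 is doubly bonded to C8, and C8 bears the ether oxygen O7. On the other side of O7 sits the methylene carbon C9, then the vinyl pair C2 and C1. The product `CC(=O)N[C@@H:6]([CH2:1][CH:2]=[CH2:9])[CH:8]=[O:7]` is an aldehyde with an allyl group on C6.

Which bonds must change to get from one drawing to the other? C6-C1 forms. O7-C9 breaks. C8-O7 rises to a double bond, and C9-C2 rises to a double bond. C6-C8 drops to a single bond, and C2-C1 drops to a single bond. At the transition state the reacting atoms form a ring of six atoms, a chair.

What would one say from the structures alone? The forecaster reasoned, mistakenly, that the acetamido group pushes electron density toward C6 and so makes it a better partner for the allyl terminus; a nitrogen donor on C6 in fact enriches the far carbon, C8. It reasoned, again mistakenly, that the nitrogen lone pair would also steady positive character on C8; that lone pair can do so on C6, while on C8 the role falls to O7. Both supposed effects were expected to bring the barrier below that of an allyl vinyl ether bearing no such group. The forecaster argued that the donor should let bond making run in front of bond breaking. The forecaster concluded that the transition state would be early, since the aldehyde was expected to form with release of energy. The path was expected to pass through a single transition state in one continuous stage.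

Now the calculation has to speak, and two conventions must be fixed. For the heights, energies are given in electronic energy at B3LYP-D3(BJ)/def2-SVP in the gas phase, unless something else is named, and a barrier is counted from the minimum at the reactant end of the path. For the bonds, charges are IAO charges and bond orders are Wiberg bond orders in the IAO basis.

Where do the two sigma bonds stand near the start of the stretch? The computed path shows that at 4% of the stretch of the path in which the bonds change the electronic energy at B3LYP-D3(BJ)/def2-SVP in the gas phase is 10.9 kcal/mol above the minimum at the reactant end of the path, with C6-C1 at 2.76 Å (bond order 0.03), O7-C9 at 1.52 Å (0.85).

What is there to look at further along? The thing to watch is the pair of distances on either side of the allyl unit, one to oxygen and one to carbon. Beyond the summit, at 51% of that stretch the energy is 20.6 kcal/mol, with C6-C1 at 2.34 Å (bond order 0.36), O7-C9 at 2.17 Å (0.24).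

Which of the two bonds moves ahead of the other? On the sequence, the blind forecast that C6-C1 would change before O7-C9 along the path does not hold: along the path O7-C9 changes before C6-C1.

Where on this stretch does the summit lie? The transition state comes at 38% of the stretch of the path in which the bonds change. Regarding its character, the blind forecast that the transition state would be early does not hold: judged by how far the bond changes have come, the transition state is central.

Does the path hold anything between its two ends apart from this summit? The forecast that the path would run in one stage holds: the path has a single stage.

How high is the summit? The path's own top corresponds to a barrier of 22.2 kcal/mol in electronic energy above the minimum at the reactant end of the path at B3LYP-D3(BJ)/def2-SVP in the gas phase. A sceptic asks what a second functional on the same geometry says, and the answer is a barrier of 28.6 kcal/mol in electronic energy above the minimum at the reactant end of the path at ωB97M-V/def2-TZVP//B3LYP-D3(BJ)/def2-SVP in the gas phase. As for the height, the blind forecast of 24.0 kcal/mol for the barrier in electronic energy above the minimum at the reactant end of the path at B3LYP-D3(BJ)/def2-SVP in the gas phase was 1.8 kcal/mol too high, which counts as a hit.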